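What happens to the barrier of this cycloaddition when the halogen on the diene changes from fluorine to bromine, and what differs at the transition state?

Let us begin with the drawing, here for the fluoro member: `F[C:2]([CH:7]=[CH2:5])=[CH2:6].Fc1c(F)c(F)c(C[CH:8]=[O:9])c(F)c1F>>Fc1c(F)c(F)c(C[C@H:8]2[CH2:5][CH:7]=[C:2](F)[CH2:6][O:9]2)c(F)c1F`. Read the labels along the diene: C5, C7, C2, C6. The halogen sits on C2, an inner carbon of the diene, and C2 is bonded to the end carbon C6 as well as to C7. The aldehyde carries a pentafluorophenyl ring on the methylene beside its carbonyl carbon C8. Two bonds form, C5-C8 and C6-O9. C2 forms no new bond of its own: the halogen stands next to an atom that does. The other member has bromine in that same place, `C=CC(=C)Br`, and meets the same aldehyde, `O=CCc1c(F)c(F)c(F)c(F)c1F`.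

Now take the reasoning of a forecaster who saw only such structures. The forecaster reasoned that the diene would donate from its occupied pi system into the empty pi orbital of the carbonyl. Fluorine should be a strong inductive acceptor and only a weak pi donor. That should lower the occupied orbital of the diene and weaken its interaction with the carbonyl. Bromine was thought to withdraw less and to leave the diene more nucleophilic. The forecaster concluded that the bromo member would have the lower barrier, and that the gap would come to a figure it named.

Energies are given in electronic energy at ωB97M-V/def2-TZVP//B3LYP-D3(BJ)/def2-SVP in the gas phase and a barrier is counted from the separated molecules, unless something else is named. On the direction, the blind forecast that the bromo member would have the lower barrier holds: the barrier in electronic energy above the separated molecules at ωB97M-V/def2-TZVP//B3LYP-D3(BJ)/def2-SVP in the gas phase for the bromo member, 23.7 kcal/mol, is lower than that for the fluoro member, 27.0 kcal/mol. Between the two members, the barrier in electronic energy above the separated molecules at ωB97M-V/def2-TZVP//B3LYP-D3(BJ)/def2-SVP in the gas phase of the fluoro member lies 3.3 kcal/mol above that of the bromo member. The blind forecast of 1.5 kcal/mol for the gap by which the bromo member would lie below the other, both barriers taken in electronic energy above the separated molecules at ωB97M-V/def2-TZVP//B3LYP-D3(BJ)/def2-SVP in the gas phase, came out 1.8 kcal/mol too small, which counts as a hit.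

Next we look at each transition state. For what follows, the charges are IAO charges and the bond orders are of Wiberg's kind, in the IAO basis, at B3LYP-D3(BJ)/def2-SVP. The halogen stands next to C6. The bond to ask about next is C6-O9. C6-O9 at the transition state of the bromo member, 2.01 Å, is shorter than that bond at the transition state of the fluoro member, 2.06 Å. Then comes the new bond at the other end of the diene, C5-C8. C5-C8 at the transition state of the fluoro member, 1.99 Å, is shorter than that bond at the transition state of the bromo member, 2.06 Å. Inside the fluoro member, at the transition state of the fluoro member, C6-O9 is less advanced than C5-C8. For the position along the path, the transition state is central in both members.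

Beyond the transition state the path ends at the products, and the reaction energy in electronic energy between the separate, relaxed molecules of the two sides at ωB97M-V/def2-TZVP//B3LYP-D3(BJ)/def2-SVP in the gas phase for the fluoro member, -27.0 kcal/mol, is higher than that for the bromo member, -30.0 kcal/mol.

Now the charges on the reacting atoms. The two members are about the same in the charge on C5, the charge on C8 and the charge on O9, all at the transition state. One atom remains, the end carbon beside the halogen-bearing C2. The charge on C6 at the transition state of the fluoro member, -0.17 e, is more negative than that at the transition state of the bromo member, -0.13 e. Does the charge on C6 go along with the barrier in this pair?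

In this pair the lower barrier in electronic energy above the separated molecules at ωB97M-V/def2-TZVP//B3LYP-D3(BJ)/def2-SVP in the gas phase goes with the less negative charge on C6 at the transition state.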